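`FC(F)(F)c1cccc([N:1]=[N+:7]=[N-:8])c1.C[C:9]#[C:4]Br`

Which bonds have to be made and which have to be broken at N1, C9, N8 and C4 to take the left side of `FC(F)(F)c1cccc([N:1]=[N+:7]=[N-:8])c1.C[C:9]#[C:4]Br>>C[c:9]1[n:1](-c2cccc(C(F)(F)F)c2)[n:7][n:8][c:4]1Br` to its right side?

The step drawn here, read from left to right, is a 1,3-dipolar cycloaddition of an azide to an alkyne.

Two bonds form, N1-C9 and N8-C4. No bond breaks as drawn, and every atom of the two reactants stands in the product. One reactant, `[N-:8]=[N+:7]=[N:1]c1cccc(C(F)(F)F)c1`, is an aryl azide: a benzene ring carries a chain of three nitrogen atoms, attached through N1, and a trifluoromethyl group in the meta position to that chain. Within the chain, N7 carries the formal positive charge and N8 the formal negative charge, and N8 is the open end, bonded to N7 alone. The other reactant, `C[C:9]#[C:4]Br`, is an alkyne whose triple bond is C9-C4; C9 carries a methyl group and C4 a bromine atom.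

The product `C[c:9]1[c:4](Br)[n:8][n:7][n:1]1-c1cccc(C(F)(F)F)c1` holds a five-membered ring of three nitrogen atoms and two carbon atoms, and no atom in it has a formal charge. The new bond N1-C9 joins the nitrogen that bears the benzene ring to the carbon that bears the methyl group. The new bond N8-C4 joins the open end of the chain to the carbon that bears the bromine atom. C9-C4 and N7-N8 are both ring bonds on the product side.

Both levels are run on one set of geometries, from B3LYP-D3(BJ)/def2-SVP; reaction energies are differences between the separate, relaxed molecules of the two sides; all energies are electronic energies in the gas phase. For this step the calculation gives a reaction energy of -69.1 kcal/mol at M06-2X/def2-TZVP and of -74.0 kcal/mol at ωB97M-V/def2-TZVP: a shift of -4.9 kcal/mol. In this class, with 427 steps counted, the median shift is -3.5 kcal/mol and eight of ten fall between -4.5 kcal/mol and -3.1 kcal/mol; this step is among those counted and lies under that span. Given a further step of the class, take 3.5 kcal/mol off the value at M06-2X/def2-TZVP, and the result estimates its reaction energy at ωB97M-V/def2-TZVP, give or take 1.0 kcal/mol, as far as that span reaches from the median; the margin is on the shift between the two levels alone, not on how accurate either level is. For this step the rule yields -69.1 kcal/mol less 3.5 kcal/mol, that is -72.6 kcal/mol, against -74.0 kcal/mol at ωB97M-V/def2-TZVP; 1.4 kcal/mol apart, outside the margin.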